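Groups on the reacting atoms, straight from the drawing: `COC(=O)Cc1cc[c:8](-[c:3]2[n:9][o:6][c:2](=O)[o:1]2)cn1>>COC(=O)Cc1cc[c:8]([N:9]=[C:3]=[O:1])cn1.O=[C:2]=[O:6]`. C8 is a carbon of a pyridine ring, and it carries C3 of a five-membered dioxazolone ring. Both neighbours of C8 in the pyridine are ring carbons bearing hydrogen, and one of them is bonded to the pyridine nitrogen. The ring carbon opposite C8 carries a methylene group, and that methylene holds a methyl ester. Inside the dioxazolone, C3 is bonded to N9 and O1 as well as to C8. N9 is bonded to O6, and C2 sits between O6 and O1 and carries the carbonyl oxygen outside the ring.

The reaction takes the dioxazolone apart. C8-C3 breaks and C8-N9 forms, which moves the pyridine carbon from C3 onto N9. N9-O6 breaks and C2-O1 breaks in the same step, and the five-membered ring is gone. C3-O1 rises to a double bond, and O6-C2 rises to a double bond. What is new in the pyridine product is the isocyanate group on C8, attached through N9, with C3 as its central carbon. The second product is carbon dioxide, made up of C2, O6 and the old carbonyl oxygen.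

A card (a summary in numbers, counted over reactions of one class) of this reaction's class rests on 50 reactions that we have computed ourselves; each is, as drawn, a loss of carbon dioxide from a dioxazolone to an isocyanate (the Lossen type); without exception they start from a 1,4,2-dioxazol-5-one whose position 3 bears a pyridin-3-yl ring with a group at its own position 6. All energies here are electronic, at ωB97M-V/def2-TZVP//B3LYP-D3(BJ)/def2-SVP in the gas phase, and a barrier is measured from the minimum at the reactant end of the path. Half of the card's barriers lie under 44.5 kcal/mol, half over it; the middle eight tenths reach from 44.1 kcal/mol to 45.0 kcal/mol. Estimating each member by the median of all the others gives a mean absolute error of 0.3 kcal/mol, and 100% of the members come out within two kcal/mol. The other members' median gives this reaction 44.5 kcal/mol. Computed, this reaction's barrier comes to 44.2 kcal/mol. This reaction's barrier falls at the lower edge of the span of eight of ten of the card's barriers, within 0.1 kcal/mol of that end. The estimate came out 0.3 kcal/mol too high, a miss about as large as the card's mean error of 0.3 kcal/mol. At the saddle point, C8-N9: between 2.13 Å and 2.16 Å in eight of ten of the card's reactions, 2.15 Å by the card's estimate, 2.15 Å in the calculation; C8-C3: between 1.52 Å and 1.53 Å in eight of ten of the card's reactions, 1.52 Å by the card's estimate, 1.52 Å in the calculation; N9-O6: between 1.91 Å and 1.95 Å in eight of ten of the card's reactions, 1.93 Å by the card's estimate, 1.93 Å in the calculation; C2-O1: between 2.06 Å and 2.20 Å in eight of ten of the card's reactions, 2.13 Å by the card's estimate, 2.15 Å in the calculation.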